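Student: When somebody quotes "the barrier" of this cycloaddition, which number is meant?

Let us look at the molecules before any number. The first reactant is `C=C[C:1]#[N+:2][O-:9]`. Its carbon C1 carries a vinyl group and is joined to N2, and N2 is joined to O9, which bears the formal negative charge. The second reactant is `O=[N+]([O-])/[CH:6]=[CH:4]/C(F)(F)F`. Here C6 carries the nitro group and C4 carries the trifluoromethyl group, on opposite sides of the double bond. In the product `C=C[C:1]1=[N:2][O:9][C@H:6]([N+](=O)[O-])[C@H:4]1C(F)(F)F` C1-C4 is a new bond and O9-C6 is a new bond. The triple bond C1-N2 drops to a double bond, and C4-C6 drops to a single bond. The reacting atoms form a ring of five atoms at the transition state.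

From the structures alone a forecaster expected both new bonds to close in a single step. The forecaster reasoned that the nitro and trifluoromethyl groups pull electron density out of the alkene and should bring the barrier below that of a plain alkene. It reasoned that the vinyl group spreads out the electrons of the other partner and should push the barrier up again a little. For the reaction energy, the forecaster argued that trading two pi bonds for two sigma bonds should release a great deal of energy.

Now a convention is needed: what follows is electronic energy at ωB97M-V/def2-TZVP on geometries from B3LYP-D3(BJ)/def2-SVP in the gas phase wherever nothing else is named, with each barrier counted from the separated molecules. With that settled, the saddle point stands at a barrier of 9.6 kcal/mol in electronic energy above the separated molecules at ωB97M-V/def2-TZVP//B3LYP-D3(BJ)/def2-SVP in the gas phase. As to the height of the climb, the blind forecast of 13.0 kcal/mol for the barrier in electronic energy above the separated molecules at ωB97M-V/def2-TZVP//B3LYP-D3(BJ)/def2-SVP in the gas phase was 3.4 kcal/mol too high. The product side lies at a reaction energy in electronic energy between the separate, relaxed molecules of the two sides at ωB97M-V/def2-TZVP//B3LYP-D3(BJ)/def2-SVP in the gas phase that comes to -51.7 kcal/mol. The blind forecast of -41.0 kcal/mol for the reaction energy in electronic energy between the separate, relaxed molecules of the two sides at ωB97M-V/def2-TZVP//B3LYP-D3(BJ)/def2-SVP in the gas phase was 10.7 kcal/mol too high.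

That is one answer to your question, and the same saddle point has others. Zero-point energy is the vibrational energy that a molecule keeps even in its lowest state. Once it is included, going from electronic energy to electronic energy with zero-point energy at B3LYP-D3(BJ)/def2-SVP in the gas phase moves the barrier, counted from the separated molecules, by 0.9 kcal/mol, which counts as about the same. One kind of energy further on, going from electronic energy to enthalpy at B3LYP-D3(BJ)/def2-SVP in the gas phase moves the barrier, counted from the separated molecules, by 0.4 kcal/mol, which counts as about the same. The free energy is another matter, and the calculation arrives at a barrier of 23.5 kcal/mol in free energy (harmonic, 1 atm) above the separated molecules at ωB97M-V/def2-TZVP//B3LYP-D3(BJ)/def2-SVP in the gas phase. A different handling of the low modes leads to a barrier of 24.3 kcal/mol in free energy (low modes after Grimme, 1 atm) above the separated molecules at ωB97M-V/def2-TZVP//B3LYP-D3(BJ)/def2-SVP in the gas phase. With the other standard state one reads a barrier of 22.4 kcal/mol in free energy (low modes after Grimme, 1 M) above the separated molecules at ωB97M-V/def2-TZVP//B3LYP-D3(BJ)/def2-SVP in the gas phase.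

Next, keep the geometries and change the level: the barrier in electronic energy above the separated molecules in the gas phase, always with the saddle point and the minima on both sides as optimised at B3LYP-D3(BJ)/def2-SVP, comes to 4.6 kcal/mol at B3LYP-D3(BJ)/def2-SVP, 12.6 kcal/mol at M06-2X/def2-TZVP, 8.1 kcal/mol at ωB97X-D/def2-SVP and 9.6 kcal/mol at ωB97M-V/def2-TZVP. Against the geometry's own level, going from B3LYP-D3(BJ)/def2-SVP to M06-2X/def2-TZVP//B3LYP-D3(BJ)/def2-SVP, in electronic energy in the gas phase, raises the barrier, counted from the separated molecules, by 8.0 kcal/mol. Likewise, going from B3LYP-D3(BJ)/def2-SVP to ωB97X-D/def2-SVP//B3LYP-D3(BJ)/def2-SVP, in electronic energy in the gas phase, raises the barrier, counted from the separated molecules, by 3.5 kcal/mol.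

The medium comes at the end. For acetonitrile, going from the gas phase to the SMD (solvation model based on density) continuum model of acetonitrile at B3LYP-D3(BJ)/def2-SVP, in electronic energy, raises the barrier, counted from the separated molecules, by 1.5 kcal/mol. For toluene, going from the gas phase to the SMD (solvation model based on density) continuum model of toluene at B3LYP-D3(BJ)/def2-SVP, in electronic energy, raises the barrier, counted from the separated molecules, by 1.6 kcal/mol.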